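Across `COC(=O)[N-:4][N+:8](C)=[CH2:5].C[CH:6]=[CH2:7]>>COC(=O)[N:4]1[N:8](C)[CH2:5][C@@H:6](C)[CH2:7]1`, the two bonds to be made are C5-C6 and N4-C7, while C5-N8 and C6-C7 each drops to a single bond. The step drawn here, read from left to right, is a 1,3-dipolar cycloaddition of an azomethine imine to an alkene. One molecule on the left side is the azomethine imine, whose reacting chain runs through N4, N8 and C5. N4 carries the formal negative charge and bears a methoxycarbonyl group. N8 carries the formal positive charge, bears a methyl group and is doubly bonded to C5, a methylene end. The other molecule on the left side is propene, whose double bond joins C6, which bears a methyl group and one hydrogen, to C7, a methylene end. No bond is broken outright on the way to the right side. The product there is one neutral molecule, with both formal charges gone: a five-membered ring closed through N4, N8, C5, C6 and C7, in that sequence around the ring. C5 is now attached to the methyl-bearing C6, and N4, with its methoxycarbonyl group, to C7. C6 is a stereocentre in the product, with one configuration as drawn. The geometries come from B3LYP-D3(BJ)/def2-SVP and stay the same at both levels; all energies are electronic energies in the gas phase; reaction energies are differences between the separate, relaxed molecules of the two sides. This step's reaction energy reads -48.8 kcal/mol at M06-2X/def2-TZVP and -51.6 kcal/mol at ωB97M-V/def2-TZVP: the reaction energy shifts by -2.8 kcal/mol. Within the class, over 238 counted steps, the same change of level shifts the reaction energy by -2.9 kcal/mol in the median, by -3.4 kcal/mol to -2.3 kcal/mol in eight of ten; among those counted, this step lies inside that span. For a further step in this class, the reaction energy at ωB97M-V/def2-TZVP is estimated as the one at M06-2X/def2-TZVP less 2.9 kcal/mol, usually to within 0.6 kcal/mol, as far as that span reaches from the median; what the margin covers is the shift's spread among the counted steps, not the error of either level. Applied to this step, the rule turns -48.8 kcal/mol into -51.7 kcal/mol (less 2.9 kcal/mol); at ωB97M-V/def2-TZVP the calculation gives -51.6 kcal/mol, 0.1 kcal/mol away, inside the margin.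

How often such an estimate holds was counted on some computed cases of the class; for further cases it may hold less often.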